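`[H]/[N:8]=[N:7]/[C:3](=O)[NH2:4]`

In the reactant as drawn, the terminal nitrogen N8 carries one hydrogen and a double bond to N7. N7 has a single further partner, the carbonyl carbon C3. C3 holds three partners: the oxygen, N7 and the amino nitrogen N4 with its two hydrogens. The two nitrogens that must meet, N4 and N8, therefore sit at opposite ends of a chain of four heavy atoms that runs through C3 and N7.

The step as drawn is `[H]/[N:8]=[N:7]/[C:3](=O)[NH2:4]>>O=[C:3]=[N:7][NH:8][NH2:4]`.

Read from left to right, the two sides differ in where N4 is bound. On the right, N4 keeps its two hydrogens and is bound to N8, which keeps its own hydrogen. N7 stands between N8 and C3, and C3 has double bonds to the oxygen and to N7. Four bonds are therefore involved: N4-N8 forms, C3-N4 breaks, C3-N7 rises to a double bond and N7-N8 drops to a single bond. At the transition state the reacting atoms C3, N7, N8 and N4 form a ring of four atoms.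

Before any calculation, the forecaster reasoned from the structures alone. The forecaster reasoned that the migrating nitrogen could not keep good overlap with both partners at once. A four-membered arrangement of this kind should therefore be costly to reach. The forecaster argued that a strong carbon-nitrogen bond would be traded for a weaker nitrogen-nitrogen single bond. An energy cost of that kind should place the transition state late. The forecaster pictured N4 as the nucleophilic partner of the pair. Its contact with N8 should therefore develop first, and C3-N4 should let go only as that contact tightens. The forecaster concluded that one concerted passage over a single transition state would carry the whole change.

Now the path itself. What follows is electronic energy at B3LYP-D3(BJ)/def2-SVP in the gas phase wherever nothing else is named, with each barrier counted from the minimum at the reactant end of the path. Bond orders are Wiberg bond orders in the IAO basis.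

The two contacts to watch are N4-N8 and C3-N4. At 24% of the stretch of the path in which the bonds change the electronic energy at B3LYP-D3(BJ)/def2-SVP in the gas phase is 52.6 kcal/mol above the minimum at the reactant end of the path, with N4-N8 at 2.06 Å (bond order 0.23), C3-N4 at 1.50 Å (0.97).

Where on the path does the saddle point lie, and what do these two contacts look like there? The transition state comes at 44% of the stretch of the path in which the bonds change. At 44% of the stretch of the path in which the bonds change the electronic energy at B3LYP-D3(BJ)/def2-SVP in the gas phase is 68.2 kcal/mol above the minimum at the reactant end of the path, with N4-N8 at 1.85 Å (bond order 0.64), C3-N4 at 1.58 Å (0.78).

Reaching that saddle point takes a barrier of 68.2 kcal/mol in electronic energy above the minimum at the reactant end of the path at B3LYP-D3(BJ)/def2-SVP in the gas phase. Beside it stands a barrier of 70.7 kcal/mol in electronic energy above the minimum at the reactant end of the path at ωB97M-V/def2-TZVP//B3LYP-D3(BJ)/def2-SVP in the gas phase.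

For the height of the climb, the blind forecast of 48.0 kcal/mol for the barrier in electronic energy above the minimum at the reactant end of the path at B3LYP-D3(BJ)/def2-SVP in the gas phase was 20.2 kcal/mol too low. As for its place on the path, the blind forecast that the transition state would be late does not hold: judged by how far the bond changes have come, the transition state is central. The forecast that the path would run in one stage holds: the path runs in one stage.

A separate question is the sequence of the two bonds: do they change in one sweep, or one behind the other? N4-N8 is half changed at 39% of the stretch of the path in which the bonds change. C3-N4 is half changed at 58% of that stretch. The blind forecast that N4-N8 would change before C3-N4 along the path has the numbers leaning in its favour: they put N4-N8 ahead, though not by enough on every measure for a firm call.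

Past the saddle point, the same two contacts remain the ones to follow. At 50% of the stretch of the path in which the bonds change the electronic energy at B3LYP-D3(BJ)/def2-SVP in the gas phase is 66.9 kcal/mol above the minimum at the reactant end of the path, with N4-N8 at 1.78 Å (bond order 0.76), C3-N4 at 1.61 Å (0.71).

The point at 50% of that stretch is not the path's end: its energy stands 41.7 kcal/mol above the minimum at the product end of the path. The step as a whole carries a reaction energy in electronic energy between the minima at the two ends of the path at B3LYP-D3(BJ)/def2-SVP in the gas phase that comes to 25.2 kcal/mol.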